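In `O=c1o[cH:5][cH:4][cH:7][cH:3]1.O=C/[CH:6]=[CH:9]/Cl>>O=C[C@H:6]1[C@@H:3]2C(=O)O[C@@H:5]([CH:4]=[CH:7]2)[C@@H:9]1Cl`, the bonds to be made are C3-C6 and C5-C9, and what is lost is double-bond character: C3-C7, C4-C5 and C6-C9 each drop to a single bond. The step drawn here, read from left to right, is a Diels-Alder reaction of a 2-pyrone with an alkene. The molecule on the left, `O=c1[cH:3][cH:7][cH:4][cH:5]o1`, is a cyclic ester with a six-membered ring and two ring double bonds. Its four ring carbons bearing hydrogen run in the order C3, C7, C4, C5; the ester carbonyl carbon is attached to C3 and the ring oxygen to C5. Its partner, `O=C/[CH:6]=[CH:9]/Cl`, is an open-chain alkene with two substituents: the formyl group on C6 and the chlorine on C9, drawn on opposite sides of the double bond. As drawn, the ring carbon next to the ester carbonyl bonds to the formyl-bearing carbon, and the ring carbon next to the ring oxygen bonds to the chlorine-bearing carbon. C7-C4, single in the ring of the left-hand molecule, rises to a double bond. The one molecule on the right, `O=C[C@@H:6]1[C@@H:9](Cl)[C@@H:5]2[CH:4]=[CH:7][C@H:3]1C(=O)O2`, is a bridged bicyclic lactone with C3 and C5 as bridgeheads; the ester unit, C7-C4 and C6-C9 are its three bridges. In it C3, C5, C6 and C9 each carry a drawn configuration. Each reaction energy is the difference between the separate, relaxed molecules of the two sides: what the product side has, less what the reactant side has; the level is B3LYP-D3(BJ)/def2-SVP in the gas phase, for geometries and harmonic frequencies too; the class is one in which two molecules become one; 298.15 K, every species an ideal gas at 1 atm. This step's reaction energy is -22.4 kcal/mol in electronic energy and -4.4 kcal/mol in free energy: a correction of +18.0 kcal/mol. By itself the entropy term is +14.9 kcal/mol: of two molecules' translation and rotation only one molecule's is left in the product; the remaining +3.1 kcal/mol of the correction comes from zero-point energy and thermal enthalpy. Over 22,021 computed steps of every class in which two molecules become one (up to 28 non-hydrogen atoms), +18.1 kcal/mol is the median correction, and from +16.1 kcal/mol to +19.7 kcal/mol lie four in five; so a step of no known class is estimated by its electronic reaction energy plus 18.1 kcal/mol, with 2.0 kcal/mol as the margin. That count is mostly of cycloadditions, though, and a whole class of any kind can lie outside its margin, often at about 15 kcal/mol. In this class by itself 317 steps are counted: a median correction of +18.8 kcal/mol, with four in five from +18.1 kcal/mol to +19.5 kcal/mol; the step told here stands under that range. The reaction energy in free energy of a further step of this class is estimated by its electronic reaction energy plus 18.8 kcal/mol, the margin being 0.7 kcal/mol (how far that range reaches from its median); a margin here is on the correction alone, not on the reaction energy's own accuracy. On this step, by the count of molecules alone, -22.4 kcal/mol plus 18.1 kcal/mol gives -4.3 kcal/mol, 0.1 kcal/mol from the computed -4.4 kcal/mol: inside the count's margin of 2.0 kcal/mol. By the class's median, -22.4 kcal/mol plus 18.8 kcal/mol, the estimate for this step is -3.6 kcal/mol: a gap of 0.8 kcal/mol to the computed -4.4 kcal/mol, outside the class's margin of 0.7 kcal/mol; here the coarser rule comes nearer.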